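Bonds to make and break in `COC(=O)OC[CH:4]=[O+:3][BH3-:5]>>COC(=O)OC[CH2:4][O:3][BH2:5]`: H5-C4 forms, B5-H5 breaks. As drawn, from left to right, this step is a hydride shift from boron to carbon in the Lewis adduct of a borane and a carbonyl compound. Left side, `[BH3-:5][O+:3]=[CH:4]COC(=O)OC`: an aldehyde with its carbonyl oxygen O3 bonded to the boron of a borane, B5. C4 is the carbonyl carbon, double-bonded to O3, and it carries one hydrogen of its own plus a methylene carbon. That methylene links through an oxygen to a methyl carbonate group. Formal charges as drawn: plus on O3, minus on B5. B5 holds three hydrogens, H5 among them. Right side, `[BH2:5][O:3][CH2:4]COC(=O)OC`: a neutral alkoxyborane, with no formal charges on O3 or B5. C4-O3 drops to a single bond, and C4 is now a methylene carbon with two hydrogens, the former H5 being the new one. O3 bridges C4 and B5, and B5 has two hydrogens and three bonds in all.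

Only the level of the energy changes: the geometries are those of B3LYP-D3(BJ)/def2-SVP; a reaction energy is the difference between the reactant and the product, each at its lowest located minimum; electronic energies in the gas phase are used throughout. The reaction energy of this step is -40.7 kcal/mol at B3LYP-D3(BJ)/def2-SVP, -40.0 kcal/mol at B3LYP-D3(BJ)/def2-TZVP: the reaction energy shifts by +0.7 kcal/mol. For this class (253 counted steps), the same change of level shifts the reaction energy by +1.1 kcal/mol in the median, by +0.3 kcal/mol to +1.5 kcal/mol in eight of ten; among those counted, this step lies inside that span. Given a further step of the class, the class's rule gives its reaction energy at B3LYP-D3(BJ)/def2-TZVP as the one at B3LYP-D3(BJ)/def2-SVP plus 1.1 kcal/mol, with a margin of 0.8 kcal/mol (how far the span above reaches from its median); what the margin covers is the shift's spread among the counted steps, not the error of either level. For this step the rule yields -40.7 kcal/mol plus 1.1 kcal/mol, that is -39.6 kcal/mol; the value computed at B3LYP-D3(BJ)/def2-TZVP is -40.0 kcal/mol; 0.4 kcal/mol apart, inside the margin.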